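`CCC[N+:3]([B-:6](Cl)(Cl)[CH2:4][CH:9]=[CH2:1])=[CH2:8]>>CCC[N:3]([B:6](Cl)Cl)[CH2:8][CH2:1][CH:9]=[CH2:4]`

`CC(C)(C)[N+:3]([B-:6](Cl)(Cl)[CH2:4][CH:9]=[CH2:1])=[CH2:8]>>CC(C)(C)[N:3]([B:6](Cl)Cl)[CH2:8][CH2:1][CH:9]=[CH2:4]`

Each of the two reactions drawn here, read from left to right, is a transfer of the allyl group from boron to the imine carbon within the adduct of an allylborane with an imine, over a ring of six, giving an aminoborane.

The single change between the two structures: the propyl member has a straight propyl chain on N3, and the tert-butyl member has a tert-butyl group on N3. The rest of the drawing is shared, and one account serves both. Each reactant is overall neutral but carries two formal charges. N3 is positive and double-bonded to the methylene carbon C8. B6 is negative and bonded to N3, to two chlorines and to C4. C4 starts an allyl chain, with C9 in the middle and the terminal carbon C1 double-bonded to C9. In the reaction, C1-C8 forms and C4-B6 breaks. C1-C9 drops to a single bond, C9-C4 rises to a double bond, and N3-C8 drops to a single bond. The ring runs through C1, C9, C4, B6, N3 and C8. Note on position: the varied group stands on N3, a ring atom next to C8, which gains a bond, and next to B6, which loses one. In each product, N3 is neutral and bears its original group, the boron with its two chlorines, and C8. C8 heads a four-carbon chain that ends in the C9-C4 double bond.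

The level and the medium stay the same throughout: B3LYP-D3(BJ)/def2-SVP, in the gas phase; a gap is called only where it is larger than 1.0 kcal/mol; each structure is optimised at B3LYP-D3(BJ)/def2-SVP, and the harmonic frequencies are computed on it at the same level; the zero of both barriers is the reactant at its lowest located minimum; 298.15 K and 1 atm, ideal gas, are the conditions of the free energies.

In electronic energy the calculation gives 6.5 kcal/mol for the propyl member and 7.9 kcal/mol for the tert-butyl member; between the two lies a gap of 1.4 kcal/mol, the propyl member being the lower.

In free energy the barrier is 8.0 kcal/mol for the propyl member and 9.7 kcal/mol for the tert-butyl member; the gap is 1.7 kcal/mol, and the lower barrier is the propyl member's.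

Going from electronic energy to free energy, the barrier of the propyl member moves by +1.5 kcal/mol, that of the tert-butyl member by +1.8 kcal/mol; the tert-butyl member's barrier less the propyl member's makes a gap of +1.4 kcal/mol before the change and of +1.7 kcal/mol after, a move of 0.3 kcal/mol.

Over 182 counted pairs, made of 134 reactions of this class, 1.6 kcal/mol is the median size of a barrier's move and 0.3 kcal/mol that of a gap's; eight of ten gaps move by 0.6 kcal/mol or less; taken over the 117 pairs whose gap is called in electronic energy: the same order in free energy in 106, the other order in none, too close to call in 11; the class's count takes in this pair too.

For a further pair of this class, the gap in electronic energy carries over to free energy as it is, within 0.6 kcal/mol in eight cases of ten; a barrier by itself moves by 1.6 kcal/mol in the median, at least twice as far as a gap (0.3 kcal/mol); the 0.6 kcal/mol comes from the spread of the gaps' moves and says nothing of the error of the harmonic treatment.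

This pair's gap moves by 0.3 kcal/mol, within the allowance of 0.6 kcal/mol; the propyl member has the lower barrier in electronic energy and in free energy alike: the order holds.

How often such an estimate holds was counted on some computed cases of the class; for further cases it may hold less often.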